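Which atoms make up the ring in which the bonds change? At the saddle point of the step `C[C:9](O)([NH:4]O)[CH2:2][OH:1]>>C[C:9](O)([OH:1])[CH2:2][NH:4]O`, the reacting atoms C2, O1, C9 and N4 form a ring of four atoms. In this step, as in every member of its class, a carbon-nitrogen bond forms, a carbon-oxygen bond forms, a carbon-nitrogen bond breaks and a carbon-oxygen bond breaks; the members are steps that start from one molecule, all from two public data sets and recomputed here. Of a structure only the changing bonds, and which of them have an atom in common, decide on membership; 9 non-hydrogen atoms is the largest member's size.

What is the reactant? It is a single neutral open-chain molecule with a backbone of three carbons. The middle carbon, C9, carries a methyl group, a hydroxyl group and the nitrogen N4, and it is joined to the methylene carbon C2. C9 bears no hydrogen. N4 bears one hydrogen and a hydroxyl group of its own. C2 bears two hydrogens and the oxygen O1, and O1 carries one hydrogen.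

Which bonds are lost, and which are made? On the side of the bonds lost, C2-O1 breaks and C9-N4 breaks. On the side of the bonds made, C2-N4 forms and C9-O1 forms. N4 and O1 have exchanged their carbons.

What is new in the product? It is a neutral isomer of the reactant. C9 now bears two hydroxyl groups, one of them through O1, beside its methyl group. The methylene carbon C2 now bears N4, with the hydrogen and the hydroxyl group on that nitrogen.

The two barriers told here count from the minimum at the reactant end of the path; in this class one molecule passes through the saddle point; all at B3LYP-D3(BJ)/def2-SVP, geometries and harmonic frequencies too, as an ideal gas at 298.15 K and 1 atm. From electronic to Gibbs free energy a barrier adds three changes: zero-point energy, thermal enthalpy, and entropy times minus the temperature. A correction of -4.9 kcal/mol leads from this step's barrier of 87.1 kcal/mol in electronic energy to 82.2 kcal/mol in free energy. -0.9 kcal/mol is the entropy term by itself: translation and nearly all rotation of the single molecule carry through to the saddle point unchanged. Four in five of 104 counted steps of the class show a correction from -5.5 kcal/mol to -2.4 kcal/mol, median -4.1 kcal/mol; this step's correction lies inside that range. An estimate for a further step of the class: its electronic barrier with 4.1 kcal/mol taken off, give or take 1.7 kcal/mol; at least four counted steps in five bear that out. On this step the rule predicts 83.0 kcal/mol, the calculation finds 82.2 kcal/mol, 0.8 kcal/mol away, inside the margin.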